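The bonds to be made and broken are named by the atom labels of the reaction as drawn, `C[N+:4]([CH-:1][C:2](Oc1ccccc1)=[CH2:9])=[CH2:7]>>C[N:4]1[CH:1]=[C:2](Oc2ccccc2)[CH2:9][CH2:7]1`. As drawn, from left to right, this step is a 1,5-electrocyclisation of a C-vinyl azomethine ylide. The reactant holds an open chain of five labelled atoms, C9, C2, C1, N4 and C7, with a double bond at each end of it, C2-C9 and N4-C7. N4 carries the formal positive charge and a methyl group; C1, its neighbour in the chain, carries the formal negative charge and one hydrogen. C2 bears the phenoxy group, attached through its oxygen, and C7 and C9 are both methylene ends. The product carries no formal charges, and its five-membered ring consists of N4, C1, C2, C9 and C7. The new bond is C7-C9, which joins the two methylene ends and closes that ring. No bond between labelled atoms breaks outright: N4-C7 drops to a single bond, and C2-C9 drops to a single bond. C1-C2 rises to a double bond, which belongs to the ring and has the hydrogen on C1 and the phenoxy group on C2 as its substituents. Both levels are run on one set of geometries, from B3LYP-D3(BJ)/def2-SVP; reaction energies are differences between the reactant and the product, each at its lowest located minimum; the comparison is of electronic energies in the gas phase. This step's reaction energy is -33.8 kcal/mol at B3LYP-D3(BJ)/def2-SVP and -30.8 kcal/mol at B3LYP-D3(BJ)/def2-TZVP: a shift of +3.0 kcal/mol. In this class, with 124 steps counted, the median shift is +2.9 kcal/mol, with eight of ten between +2.3 kcal/mol and +3.9 kcal/mol; this step is among those counted and lies inside that span. On a further step of the class, the reaction energy at B3LYP-D3(BJ)/def2-TZVP is estimated as the one at B3LYP-D3(BJ)/def2-SVP plus 2.9 kcal/mol, give or take 1.0 kcal/mol, as far as that span reaches from the median; what the margin covers is the shift's spread among the counted steps, not the error of either level. This step by the rule: -33.8 kcal/mol plus 2.9 kcal/mol comes to -30.9 kcal/mol; the value computed at B3LYP-D3(BJ)/def2-TZVP is -30.8 kcal/mol; the difference, 0.1 kcal/mol, is inside the margin.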